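`CCC(C)(C)[C:2]#[CH:9].C[S:7][OH:5]>>CCC(C)(C)[C:2](=[CH2:9])[S@:7](C)=[O:5]`

`CC(C)(C(=O)C(F)(F)F)[C:2]#[CH:9].C[S:7][OH:5]>>CC(C)(C(=O)C(F)(F)F)[C:2](=[CH2:9])[S@:7](C)=[O:5]`

Each of the two reactions drawn here, read from left to right, is a syn addition of a sulfenic acid to an alkyne over five centres, giving the vinyl sulfoxide.

The ethyl member and the trifluoroacetyl member differ in one group: on the quaternary carbon of the alkyne, the ethyl member carries an ethyl group where the trifluoroacetyl member carries a trifluoroacetyl group, a ketone carbonyl bearing a trifluoromethyl group. That quaternary carbon also bears two methyl groups and is bonded to C2, the inner carbon of the terminal alkyne; C9 is the outer carbon, with its one hydrogen. The changed group stands on the neighbour of C2, on no reacting atom itself. The partner in both members is the same sulfenic acid, in which S7 carries a methyl group and O5, and O5 carries H5. In both reactions C9-H5 forms, C2-S7 forms and O5-H5 breaks. C9-C2, a triple bond in the alkyne, is a double bond in the product. S7 keeps its methyl group and its bond to O5, drawn double in the product. In each product C2 bears S7 and the quaternary carbon, C9 is a terminal methylene carrying the former H5, and the ethyl or trifluoroacetyl group is drawn unchanged.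

Both members' barriers are counted from the separated molecules; all barriers here are electronic energies from one level, B3LYP-D3(BJ)/def2-SVP; no structure is optimised anew in the solvent model: the geometries are the gas-phase ones; no lower barrier is named where the two lie within 1.0 kcal/mol.

In the gas phase the barrier is 6.5 kcal/mol for the ethyl member and 3.6 kcal/mol for the trifluoroacetyl member, a gap of 2.9 kcal/mol with the trifluoroacetyl member as the lower.

The ethyl member's barrier stands at 9.2 kcal/mol and the trifluoroacetyl member's at 7.7 kcal/mol in a conductor-like polarizable continuum model of acetonitrile, a gap of 1.5 kcal/mol with the trifluoroacetyl member as the lower.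

The ethyl member's barrier moves by +2.7 kcal/mol from the gas phase to the conductor-like model of acetonitrile, the trifluoroacetyl member's by +4.1 kcal/mol; the trifluoroacetyl member's barrier less the ethyl member's makes a gap of -2.9 kcal/mol before the change and of -1.5 kcal/mol after, a move of 1.4 kcal/mol.

For the 274 pairs counted in this class, which 197 reactions make up, a gap moves by 0.3 kcal/mol in the median where a barrier moves by 3.0 kcal/mol (sizes alone), and by 0.8 kcal/mol or less in eight pairs of ten; the order that is called in the gas phase, in 119 pairs, stands in the conductor-like model of acetonitrile in 99, is turned round in none and is too close to call in 20; the class's count takes in this pair too.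

Where a further pair of the class comes in, the gap in the gas phase carries over to the conductor-like model of acetonitrile as it is, within 0.8 kcal/mol in eight cases of ten; a single barrier is another matter: its median move, 3.0 kcal/mol, is at least twice the gap's, 0.3 kcal/mol; the 0.8 kcal/mol comes from the spread of the gaps' moves and says nothing of the error of the continuum model.

The gap of this pair moves by 1.4 kcal/mol, which lies beyond the 0.8 kcal/mol that covers eight cases of ten; the order of the two holds, with the trifluoroacetyl member the lower in the gas phase as in the conductor-like model of acetonitrile.

How often such an estimate holds was counted on some computed cases of the class; for further cases it may hold less often.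

The gas-phase barriers are better taken from ωB97M-V/def2-TZVP, which on the same geometries gives 13.0 kcal/mol for the ethyl member and 10.7 kcal/mol for the trifluoroacetyl member.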